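`Clc1ccccc1-c1ccc[c:8]([N:1]=[N+:4]=[N-:6])[n:9]1>>Clc1ccccc1-c1ccc[c:8]2[n:1][n:4][n:6][n:9]12`

`c1cc(-c2ccoc2)[n:9][c:8]([N:1]=[N+:4]=[N-:6])c1>>c1cc(-c2ccoc2)[n:9]2[n:6][n:4][n:1][c:8]2c1`

Taken from left to right as drawn, each of the two reactions is an azide-tetrazole ring closure.

One group is swapped between the two: the 2-chlorophenyl member carries a 2-chlorophenyl ring where the 3-furyl member carries a 3-furyl ring. The reacting part is the same in both, so one description will do.

Left-hand side: a six-membered ring with one ring nitrogen, N9. C8 is the ring carbon next to N9, and it carries the azide chain, with N1 on C8, then N4 with a formal plus, then N6 with a formal minus at the free end.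

Right-hand side: two fused rings, one six-membered and one five-membered, the five-membered ring holding four nitrogens and one carbon. That ring runs C8, N1, N4, N6, N9 and back to C8. N9-N6 is the new bond, the one the right-hand side has and the left-hand side lacks. No bond is gone. C8-N1, drawn single on the left, gains double-bond character in the new ring. The formal charges on N4 and N6 are absent on the right.

The swapped group stands on neither N9 nor C8. On both sides of each reaction it hangs on the other ring carbon next to N9, on the opposite side of N9 from C8. In the 2-chlorophenyl member, the chlorine sits on the phenyl carbon adjacent to the one joined to that ring carbon. In the 3-furyl member, the furan carbon joined to that ring carbon has no bond to the furan oxygen.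

At neither level is a structure relaxed again: reactants and products stand as optimised at B3LYP-D3(BJ)/def2-SVP; the four reaction energies are electronic energies, computed for the gas phase; a difference of 1.0 kcal/mol or less is too close to call; above that, the lower reaction energy is the more negative or less positive one; both reaction energies are defined alike: the difference between the reactant and the product, each at its lowest located minimum, with the left-hand side subtracted.

For the reaction energy at B3LYP-D3(BJ)/def2-SVP the calculation returns 2.4 kcal/mol for the 2-chlorophenyl member and 0.0 kcal/mol for the 3-furyl member; the 3-furyl member's reaction energy is the lower of the two, by 2.4 kcal/mol.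

At B3LYP-D3(BJ)/def2-TZVP, 2.4 kcal/mol is computed as the reaction energy of the 2-chlorophenyl member, 0.3 kcal/mol as that of the 3-furyl member: a difference of 2.1 kcal/mol, and the 3-furyl member lies lower.

On paper, the 3-furyl member's reaction forwards and the 2-chlorophenyl member's backwards add up to an exchange, whose energy is the 3-furyl member's reaction energy less the 2-chlorophenyl member's.

The step from B3LYP-D3(BJ)/def2-SVP to B3LYP-D3(BJ)/def2-TZVP changes the reaction energy of the 2-chlorophenyl member by 0.0 kcal/mol and that of the 3-furyl member by +0.3 kcal/mol; the difference between the two changes by 0.3 kcal/mol, from -2.4 kcal/mol to -2.1 kcal/mol.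

For this class the count runs over 447 pairs, which draw on 391 reactions: a reaction energy shifts by 0.1 kcal/mol in the median, a difference by 0.1 kcal/mol (sizes only); eight in ten differences change by 0.3 kcal/mol at most; for the 162 pairs that can be ranked at B3LYP-D3(BJ)/def2-SVP, the ranking at B3LYP-D3(BJ)/def2-TZVP is the same in 153, reversed in none and too close to call in 9; the pairs counted for the class include this pair.

On a further pair from this class, the difference at B3LYP-D3(BJ)/def2-SVP is kept as the estimate at B3LYP-D3(BJ)/def2-TZVP, with 0.3 kcal/mol either way covering eight cases out of ten; the ranking is kept in 153 of 162 ranked pairs; single reaction energies are shifted no more than differences in this class: 0.1 kcal/mol against 0.1 kcal/mol in the median; the 0.3 kcal/mol reflects how the differences scatter, not how accurate either level is.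

In this pair the difference changes by 0.3 kcal/mol, within the rule's 0.3 kcal/mol; the 3-furyl member stays the lower member, at B3LYP-D3(BJ)/def2-SVP and at B3LYP-D3(BJ)/def2-TZVP.

How often such an estimate holds was counted on some computed cases of the class; for further cases it may hold less often.

On the same geometries the more reliable ωB97M-V/def2-TZVP gives reaction energies of -3.3 kcal/mol for the 2-chlorophenyl member and -4.7 kcal/mol for the 3-furyl member. In electronic energy each step is therefore downhill, not uphill.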